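In `C[C:6](=[O:9])[CH:8]=[C:3]=[O:10].C/[N:7]=[CH:1]/c1ccc(Cl)cc1>>C[C:6]1=[CH:8][C:3](=[O:10])[N:7](C)[C@@H:1](c2ccc(Cl)cc2)[O:9]1` the bonds to make are O9-C1 and C3-N7, and no bond breaks outright. Everything else is a change of bond order as drawn: C6-C8 rises to a double bond, while O9-C6, C8-C3 and C1-N7 each drop to a single bond.

Start with the left side. The ketene carbon C3 carries two double bonds as drawn, one to C8 and one to O10. C8 has one hydrogen and links C3 to C6, and C6 carries a methyl group and the carbonyl oxygen O9. So the ketene offers a four-atom chain, O9, C6, C8, C3, with a double bond at each end. The imine offers two atoms: N7, which carries a methyl group, and C1, which carries one hydrogen and the chlorophenyl ring.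

Joining the ends of the chain to these two atoms closes a ring of six atoms in the drawn product: O9, C6, C8, C3, N7, C1. Note the pairing as drawn: N7 ends up on C3, C1 ends up on O9, and no new carbon-carbon bond appears. Every atom of both reactants stands in the product, and nothing is lost.

Now atom by atom on the right side. C3 has a single bond to C8, a single bond to N7 and its double bond to O10, which makes C3 and N7 part of an amide unit. C6 still has its methyl group, with a double bond to C8 and a single bond to O9, so the ring holds one carbon-carbon double bond. O9 links C6 to C1 through two single bonds. N7 has three single bonds, to C1, C3 and its methyl group. C1 has four single bonds, to O9, N7, hydrogen and the aryl ring, and it is the one stereocentre of the product.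

Each number in a solvent rests on single points at the gas-phase geometries, in electronic energy at B3LYP-D3(BJ)/def2-SVP, and is set against the gas phase; the barrier is counted from the complex of the two partners; up to 0.5 kcal/mol counts as about the same.

The calculation finds a barrier of 5.4 kcal/mol in the gas phase for this step.

For acetonitrile, the conductor-like model raises the barrier by 0.6 kcal/mol; SMD raises it by 0.1 kcal/mol: the second counts as about the same as in the gas phase.

For toluene, the conductor-like model raises the barrier by 0.3 kcal/mol; SMD lowers it by 0.7 kcal/mol: the first counts as about the same as in the gas phase.

In the conductor-like model the barrier comes out about the same in acetonitrile and in toluene: 0.3 kcal/mol apart.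

By charge is meant the IAO charge.

The labelled atoms are C1 and N7 of the imine, C3, C6 and C8 of the ketene chain, and the oxygens O9 and O10; at them O9-C1 and C3-N7 form, C6-C8 rises to a double bond, O9-C6, C8-C3 and C1-N7 each drop to a single bond, and C3-O10 is drawn double on both sides.

At the transition state the labelled atoms bear about as much charge, signs aside, as at the reactant end of the path.

In every 100 steps computed alike whose labelled atoms bear about as much charge, signs aside, at the transition state, acetonitrile in the conductor-like model lowers the barrier in 51, raises it in 16 and leaves it about the same in 33: this step belongs to the 16 with the higher barrier; in SMD acetonitrile leaves this step's barrier about the same.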